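Consider the step as drawn: `C/[CH:9]=[CH:5]/[CH:4]=[CH2:6].C/[N:7]=[CH:1]/c1cccnc1>>C[C@H:9]1[CH:5]=[CH:4][CH2:6][C@H:1](c2cccnc2)[N:7]1C`. One partner is an open carbon chain, with double bonds at C9-C5 and C4-C6; C9 carries a methyl group, and C6 is a methylene end. The other partner has its double bond at C1-N7, with a methyl group on N7 and a pyridine ring on C1. Each reacting atom therefore has its own surroundings: a methyl group on C9 and on N7, a pyridine ring on C1, and only hydrogens beside the methylene carbon C6.

As drawn, from left to right, this step is a hetero-Diels-Alder reaction of a diene with a heterodienophile.

Two new bonds form, C6-C1 and C9-N7, and they close a six-membered ring in the product. That ring carries both methyl groups and the pyridine ring on the atoms that held them in the partners. In the drawing, C4-C5 rises to a double bond, while C6-C4 drops to a single bond. C5-C9 and C1-N7 each drop to a single bond as well.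

At the saddle point the reacting atoms form a ring of six atoms, and the shape is exo. This saddle point and the minima on both sides were optimised at B3LYP-D3(BJ)/def2-SVP, and each of the other levels is a single point on those geometries. How far does the barrier of this one saddle point differ from level to level? What reaction energy does each level give? The level is B3LYP-D3(BJ)/def2-SVP in the gas phase, the energies are given in electronic energy and a barrier is counted from the separated molecules, unless something else is named.

Begin with the level that keeps the basis set of the geometry's own level: set against B3LYP-D3(BJ)/def2-SVP, B3LYP/def2-SVP//B3LYP-D3(BJ)/def2-SVP raises the barrier, counted from the separated molecules, by 12.0 kcal/mol; both barriers are in electronic energy in the gas phase. Next comes a change of basis set alone: set against B3LYP-D3(BJ)/def2-SVP, B3LYP-D3(BJ)/def2-TZVP//B3LYP-D3(BJ)/def2-SVP raises the barrier, counted from the separated molecules, by 3.9 kcal/mol; both barriers are in electronic energy in the gas phase. The third level differs from the geometry's own in both functional and basis set: set against B3LYP-D3(BJ)/def2-SVP, M06-2X/def2-TZVP//B3LYP-D3(BJ)/def2-SVP raises the barrier, counted from the separated molecules, by 5.1 kcal/mol; both barriers are in electronic energy in the gas phase.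

Now the barriers themselves, in the same order. The starting point is the geometry's own level, which gives a barrier of 15.6 kcal/mol at B3LYP-D3(BJ)/def2-SVP in the gas phase, in electronic energy, above the separated molecules. The level with the same basis set assigns this saddle point a barrier of 27.6 kcal/mol at B3LYP/def2-SVP//B3LYP-D3(BJ)/def2-SVP in the gas phase, in electronic energy, above the separated molecules. The change of basis set leaves a barrier of 19.5 kcal/mol at B3LYP-D3(BJ)/def2-TZVP//B3LYP-D3(BJ)/def2-SVP in the gas phase, in electronic energy, above the separated molecules. The third level assigns the step a barrier of 20.7 kcal/mol at M06-2X/def2-TZVP//B3LYP-D3(BJ)/def2-SVP in the gas phase, in electronic energy, above the separated molecules.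

The two ends of the path remain, the product set against the two partners. The geometry's own level yields a reaction energy of -26.7 kcal/mol at B3LYP-D3(BJ)/def2-SVP in the gas phase, in electronic energy, between the separate, relaxed molecules of the two sides. For the same minima, the level with the same basis set yields a reaction energy of -15.4 kcal/mol at B3LYP/def2-SVP//B3LYP-D3(BJ)/def2-SVP in the gas phase, in electronic energy, between the separate, relaxed molecules of the two sides. The change of basis set brings a reaction energy of -19.3 kcal/mol at B3LYP-D3(BJ)/def2-TZVP//B3LYP-D3(BJ)/def2-SVP in the gas phase, in electronic energy, between the separate, relaxed molecules of the two sides. The third level closes the series with a reaction energy of -27.5 kcal/mol at M06-2X/def2-TZVP//B3LYP-D3(BJ)/def2-SVP in the gas phase, in electronic energy, between the separate, relaxed molecules of the two sides.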